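Start with what the drawing gives you, the groups on the reacting atoms: `CC[C:7]#[N+:4][N-:1]C.CN(C)[C:5]#[N:6]>>CC[c:7]1[n:4][n:1](C)[c:5](N(C)C)[n:6]1`. What sits on C7? An ethyl group, joined through its methylene end, and a triple bond ties C7 to N4. N4 stands in the middle of the chain of C7, N4 and N1; it carries no group of its own and bears the formal positive charge. N1 is the other end of that chain, and it bears a methyl group and the formal negative charge. Now turn to the second molecule. C5 carries a dimethylamino group, attached through that group's nitrogen, and a triple bond joins C5 to N6. And N6? It is the end of the molecule and carries no group at all.

The step drawn here, read from left to right, is a 1,3-dipolar cycloaddition of a nitrile imine to a nitrile.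

Which atoms meet? Read the labels across the arrow, and you see that C7, the carbon with the ethyl group, meets N6, while N1, the nitrogen with the methyl group, meets C5. So two bonds form, C7-N6 and N1-C5. Does any bond break as drawn? None does, and no atom leaves: everything in the two molecules on the left is found in the one product on the right. What becomes of the two triple bonds? On the left, C7-N4 and N6-C5 are drawn triple; on the right, both stand in the product's ring. Count round that ring yourself: C7, N4, N1, C5, N6 and back to C7, which makes five atoms. Three of them come from the nitrile imine, namely C7, N4 and N1, and two come from the nitrile, namely C5 and N6. Where are the groups now? Each stays on its own atom: the ethyl group on C7, the methyl group on N1, the dimethylamino group on C5, and N4 and N6 carry none. Notice the neighbours this gives you in the product: N1 with its methyl group stands next to C5 with its dimethylamino group. The formal charges on N4 and N1 have no counterpart in the product as drawn.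

A bond's progress is the share made of its change in Wiberg bond order from end to end of the path; the energies, electronic, in the gas phase, at B3LYP-D3(BJ)/def2-SVP, count from the complex of the two partners. This step's barrier is 13.9 kcal/mol and its reaction energy -75.4 kcal/mol. The saddle point in numbers: C7-N6 1.97 Å (bond order 0.36) and N1-C5 2.53 Å (bond order 0.13). At the saddle point the two forming bonds have come 19% of their way on the mean; its class, 63 steps computed alike, has a median of 17%, with eight of ten from 16% to 18%: this step lies at the upper edge of that span, within a point of its end. These steps split at their median reaction energy, -79.2 kcal/mol: the more downhill half has its saddle points at a median of 17%, the other half at 17%: within a point of each other: in this class the two halves do not part; this step is of the less downhill half. Three classes, computed alike and ordered by their median reaction energies, each with that median and, behind it, the median of how far the bonds have come at its saddle points: this step's own class, 63 steps: -79.2 kcal/mol, 17%; 198 steps of the kind a transfer of two hydrogens from formic acid to a carbonyl group, drawn as one step: -17.6 kcal/mol, 42%; 328 steps of the kind a loss of dinitrogen from a 2,5-disubstituted tetrazole to a nitrile imine: +20.2 kcal/mol, 68%. Within one point of the median of this step's class: there lie eight of ten or more of its steps, and so much a next step of the class has to allow for.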